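What could the forecaster see? The drawn step, and the atoms that change partners. What stayed hidden from it? Every number of the calculation: each energy, each distance, each bond order. The reader starts from the same drawing: `COC[C:4](/[CH:1]=[N:8]/C)=[CH:5]/[O:6][C:3](C)=O>>COC/[C:4](=[CH:1]/[N:8](C)[C:3](C)=O)[CH:5]=[O:6]`. In the reactant the acetyl group sits on O6, and the chain O6, C5, C4, C1, N8 leads from that oxygen to the imine nitrogen. In the product the acetyl group sits on N8, and C5 and O6 make up an aldehyde group. Reading across the arrow, N8-C3 forms and O6-C3 breaks. C1-C4 rises to a double bond, and so does C5-O6. N8-C1 drops to a single bond, and C4-C5 does the same. As drawn, from left to right, this step is a 1,5-shift of an acyl group from oxygen to nitrogen.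

What can be reasoned from the drawing alone? The forecaster reasoned that N8 would use its lone pair to attack C3 as the bond to O6 broke, in a single concerted passage. The forecaster judged that the imine nitrogen would be a nucleophile of moderate power. It expected the oxygen to leave the more easily for the conjugation it would gain in the forming aldehyde. The forecaster reasoned that charge would separate at the carbonyl carbon with no solvent to help, and that this should add to the cost of the passage. At the transition state the forecaster expected N8-C3 to be shorter than O6-C3. It reasoned that bond formation should be advanced enough to stabilise the developing charge, and that the oxygen would still be attached. The forecaster judged that the step should release energy in moderate measure, and that this would make the transition state central.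

Each of these claims needs a number before it can be weighed, and the height of the climb comes first. What follows is enthalpy at ωB97M-V/def2-TZVP on geometries from B3LYP-D3(BJ)/def2-SVP in the gas phase wherever nothing else is named, with each barrier counted from the minimum at the reactant end of the path. The calculation arrives at a barrier in enthalpy above the minimum at the reactant end of the path at ωB97M-V/def2-TZVP//B3LYP-D3(BJ)/def2-SVP in the gas phase that comes to 10.1 kcal/mol. The blind forecast of 28.0 kcal/mol for the barrier in enthalpy above the minimum at the reactant end of the path at ωB97M-V/def2-TZVP//B3LYP-D3(BJ)/def2-SVP in the gas phase was 17.9 kcal/mol too high. And how do the two ends of the path compare? Between them lies a -2.3 kcal/mol reaction energy in enthalpy between the minima at the two ends of the path at ωB97M-V/def2-TZVP//B3LYP-D3(BJ)/def2-SVP in the gas phase.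

Is the top of this climb a genuine saddle point? The optimised structure has a single imaginary frequency of 316i cm-1. N8-C3 makes up 78% of the stretching of the two forming and breaking bonds in the imaginary mode, and O6-C3 makes up 22% of the stretching of the two forming and breaking bonds in the imaginary mode.

Now the distances, one bond at a time. For the bond that forms, two values have to be known: where it ends up and where it stands at the top. The calculation has N8-C3 measuring 1.42 Å at the product end of the path and N8-C3 measuring 1.84 Å at the transition state. The forecast of 1.85 Å for N8-C3 was 0.01 Å too long, which counts as a hit. The bond that breaks needs the same pair of values, taken from its other end. Here the computed structures show O6-C3 measuring 1.38 Å at the reactant end of the path and O6-C3 measuring 1.56 Å at the transition state. The forecast of 1.95 Å for O6-C3 was 0.39 Å too long. The forecast that N8-C3 would be shorter than O6-C3 at the transition state does not hold: N8-C3 is the longer of the two.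

Distances alone leave open how much bonding remains, and what the atoms carry. The bond orders are of Wiberg's kind, in the IAO basis and the charges are IAO charges, at B3LYP-D3(BJ)/def2-SVP. For the nitrogen, the calculation sets -0.27 e on N8 at the reactant end of the path beside -0.17 e on N8 at the transition state. For the oxygen, it sets -0.32 e on O6 at the reactant end of the path beside -0.35 e on O6 at the transition state. The carbon between them shows 0.54 e on C3 at the reactant end of the path beside 0.51 e on C3 at the transition state.

What do the bonds themselves show at the top? The two bonds at C3 come to a bond order of 0.46 for N8-C3 and a bond order of 0.68 for O6-C3. Along the chain stand a bond order of 1.19 for C1-C4 and a bond order of 1.24 for C5-O6. Beside these come a bond order of 1.67 for N8-C1 and a bond order of 1.54 for C4-C5.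

How far along the path does that place the structure? N8-C3 has covered 43% of the way to its product bond order, and O6-C3 has covered 32% of the way to its product bond order. On average the two forming and breaking bonds stand at 37% of their change in bond order. The calculation also gives a synchronicity of 0.85 at the transition state. The blind forecast that the transition state would be central does not hold: this is an early transition state.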